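Two groups sit on the five-membered ring of the reactant in `CCC(=O)c1ccc(-[c:7]2[n:4][n:3][n:6](C)[n:9]2)o1>>CCC(=O)c1ccc([C:7]#[N+:9][N-:6]C)o1.[N:4]#[N:3]`: a furan ring on C7 and a methyl group on N6. The furan is joined to C7 through a carbon next to its oxygen, and the carbon on the other side of that oxygen bears a propanoyl group, a ketone carbonyl carrying an ethyl group. The reacting ring is neutral and holds one carbon and four nitrogens. Going round it from C7, the atoms run N4, N3, N6, N9 and back to C7. C7 has N4 and N9 as ring neighbours, and N6 has N3 and N9. N3, N4 and N9 carry no substituent. Two ring bonds break, C7-N4 and N6-N3, and each of the two substituted ring atoms loses one ring neighbour. The ring opens, and N3 and N4 leave as a separate molecule of dinitrogen, joined by a triple bond. What remains is an open chain in which C7-N9 is drawn as a triple bond, N9 bears a formal positive charge and N6 a formal negative charge. C7 now has only N9 and the furan carbon as neighbours, and N6 only N9 and the methyl carbon.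

We have computed 48 reactions of this reaction's class ourselves and counted them into a card (a summary in numbers, counted over reactions of one class); as drawn, each of them is a loss of dinitrogen from a 2-substituted tetrazole to a nitrile imine; without exception they start from a 2-methyltetrazole whose position 5 bears a furan-2-yl ring with a group at its own position 5. Energies are electronic energies at ωB97M-V/def2-TZVP//B3LYP-D3(BJ)/def2-SVP in the gas phase; a barrier counts from the minimum at the reactant end of the path. With 51.4 kcal/mol as their median, eight of ten of the card's barriers fall between 50.6 kcal/mol and 52.1 kcal/mol. Estimating each member by the median of all the others gives a mean absolute error of 0.5 kcal/mol, and 100% of the members come out within two kcal/mol. This reaction's own estimate, made without it, is 51.4 kcal/mol. The barrier that the calculation finds for this reaction is 52.3 kcal/mol. The range of eight in ten of the card's barriers has this one over its upper end. The estimate came out 0.9 kcal/mol too low, a miss larger than the card's mean error of 0.5 kcal/mol. At the saddle point, eight of ten of the card's reactions show C7-N4 at 1.80 Å to 1.81 Å; estimate 1.81 Å, calculation 1.81 Å; eight of ten of the card's reactions show N6-N3 at 2.07 Å to 2.13 Å; estimate 2.10 Å, calculation 2.14 Å.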